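Student: In `CC(=O)[C:5]#[N+:8][O-:1].C/[N:9]=[CH:7]/CCC#N>>CC(=O)[C:5]1=[N:8][O:1][C@H:7](CCC#N)[N:9]1C`, what does each molecule bring, and what becomes of its atoms?

Tutor: C5-N9 and O1-C7 are the two bonds to make. The step drawn here, read from left to right, is a 1,3-dipolar cycloaddition of a nitrile oxide to an imine. On the left stands the nitrile oxide: C5 carries an acetyl group and is triple-bonded to N8, and N8, with a formal positive charge, is singly bonded to O1, with a formal negative charge. Its partner is the imine, with N9 doubly bonded to C7; N9 carries a methyl group, and C7 carries a hydrogen and a chain of two methylene groups ending in a cyano group. On the right stands one neutral molecule with a five-membered ring, running C5, N8, O1, C7, N9 and back to C5. The drawing has no bond that breaks outright. C5-N8 is a double bond in the product, and N9-C7 drops to a single bond. N9 is now bonded to three carbons: C5, C7 and its methyl carbon. C7 is a stereocentre, drawn as one configuration, bearing O1, N9, hydrogen and the chain.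

One set of geometries, optimised at B3LYP-D3(BJ)/def2-SVP, serves both levels; the comparison is of electronic energies in the gas phase; reaction energies are differences between the separate, relaxed molecules of the two sides. For this step the calculation gives a reaction energy of -44.6 kcal/mol at B3LYP-D3(BJ)/def2-SVP and of -49.3 kcal/mol at ωB97M-V/def2-TZVP, a shift of -4.7 kcal/mol. For this class (74 counted steps), the same change of level shifts the reaction energy by -4.7 kcal/mol in the median, by -6.1 kcal/mol to -3.9 kcal/mol in eight of ten; this step, one of those counted, lies inside that span. As to a further step of the class, the reaction energy at ωB97M-V/def2-TZVP is estimated as the one at B3LYP-D3(BJ)/def2-SVP less 4.7 kcal/mol, give or take 1.4 kcal/mol, as far as that span reaches from the median; such a margin covers the move from one level to the other and says nothing of the error left at the second. Worked on this step, -44.6 kcal/mol less 4.7 kcal/mol makes -49.3 kcal/mol: the value at ωB97M-V/def2-TZVP, to the tenth.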